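Notes to self, one pair to keep side by side: `O=[C:7]=[CH:5]Cl.FC(F)(F)c1cccc([CH:1]=[O:6])c1>>O=[C:7]1[C@H:5](Cl)[C@@H:1](c2cccc(C(F)(F)F)c2)[O:6]1` and `O=[C:7]=[CH:5]Cl.C1COC([CH:1]=[O:6])O1>>O=[C:7]1[C@@H:5](Cl)[C@H:1](C2OCCO2)[O:6]1`.

As drawn, from left to right, either reaction is a [2+2] cycloaddition of a ketene with a carbonyl compound to a beta-lactone.

The single change between the two structures is the group on C1, the aldehyde carbon. The 3-(trifluoromethyl)phenyl member has a benzene ring there, bonded directly to C1, with the trifluoromethyl group meta to that attachment point. The 1,3-dioxolan-2-yl member has a cyclic acetal there instead, attached through the carbon that lies between its two ring oxygens. Everything else in the drawings is shared.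

The ketene partner is chloroketene in both reactions. C7 is its central carbon, double-bonded to its own oxygen and to C5, and C5 carries the chlorine and one hydrogen. The other partner is an aldehyde in both: C1 is double-bonded to O6 and carries one hydrogen.

Two bonds form in each reaction, C5-C1 and C7-O6. C5-C7 drops to a single bond, and C1-O6 drops to a single bond. Keep the position straight: the changed group sits right on C1, an atom that gains a bond, while the trifluoromethyl group of the first member lies further off, out on the ring.

Each product is a beta-lactone with a four-membered ring. That ring runs C7, C5, C1, O6 and back to C7, and C7 keeps its carbonyl oxygen. C5 keeps the chlorine, and C1 keeps the varied group.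

The kind of energy and the medium stay the same throughout: electronic energy, in the gas phase; one set of geometries, from B3LYP-D3(BJ)/def2-SVP, serves both levels; the zero of both barriers is the separated molecules; gaps of 1.0 kcal/mol or less are left uncalled.

At B3LYP/def2-SVP, the 3-(trifluoromethyl)phenyl member has a barrier of 14.2 kcal/mol and the 1,3-dioxolan-2-yl member one of 16.7 kcal/mol: the 3-(trifluoromethyl)phenyl member has the lower one, by 2.5 kcal/mol.

For the 3-(trifluoromethyl)phenyl member the barrier at B3LYP-D3(BJ)/def2-SVP is 9.8 kcal/mol, for the 1,3-dioxolan-2-yl member it is 10.8 kcal/mol: the two lie 1.0 kcal/mol apart, too close to call.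

The 3-(trifluoromethyl)phenyl member's barrier moves by -4.4 kcal/mol from B3LYP/def2-SVP to B3LYP-D3(BJ)/def2-SVP, the 1,3-dioxolan-2-yl member's by -5.9 kcal/mol; taken as the 1,3-dioxolan-2-yl member's barrier less the 3-(trifluoromethyl)phenyl member's, the gap is +2.5 kcal/mol at B3LYP/def2-SVP and +1.0 kcal/mol at B3LYP-D3(BJ)/def2-SVP, a move of 1.5 kcal/mol.

Across 461 counted pairs of 357 reactions in this class, the sizes of the moves have these medians: 5.6 kcal/mol for a barrier, 0.7 kcal/mol for a gap; for eight of ten gaps the move is 1.4 kcal/mol or less; the order that is called at B3LYP/def2-SVP, in 356 pairs, stands at B3LYP-D3(BJ)/def2-SVP in 318, is turned round in 1 and is too close to call in 37; the count holds this pair too.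

Should a further pair of this class come up, the gap at B3LYP/def2-SVP carries over to B3LYP-D3(BJ)/def2-SVP as it is, within 1.4 kcal/mol in eight cases of ten; a barrier by itself moves by 5.6 kcal/mol in the median, at least twice as far as a gap (0.7 kcal/mol); what is counted is how the change of level carries through a pair, not the error of either level.

With 1.5 kcal/mol, the move of this pair's gap lies beyond the 1.4 kcal/mol that eight of ten keep; the 3-(trifluoromethyl)phenyl member has the lower barrier at B3LYP/def2-SVP; at B3LYP-D3(BJ)/def2-SVP the two are too close to call.

How often such an estimate holds was counted on some computed cases of the class; for further cases it may hold less often.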